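The bonds to make in `c12cccc(c1CC[C@H]2NC[C:9]#[CH:1])O.c1cc(ccc1F)C[N:3]=[N+:7]=[N-:6]>>c1c(C[n:3]2[n:7][n:6][cH:1][c:9]2CN[C@H]2c3c(CC2)c(ccc3)O)ccc(c1)F` are C1-N6 and C9-N3, and no bond is drawn as breaking. C1 is the terminal alkyne carbon and carries one hydrogen. C9 is the inner alkyne carbon and carries a methylene group. That methylene is joined to a secondary amine, whose nitrogen sits on a five-membered ring fused to a benzene ring bearing a hydroxyl group. On the azide, N3 carries the fluorobenzyl group, N7 is the middle nitrogen with the formal plus charge, and N6 is the terminal nitrogen with the formal minus charge. Read left to right, the step is a cycloaddition of an azide to a terminal alkyne that gives the 1,5-triazole. In the product, the methylene on C9 and the fluorobenzyl group on N3 stand on neighbouring ring atoms. The new ring has five members, three of them nitrogens in a row.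

What is open? Are the two new bonds equally long at the transition state, or has one come further than the other? How much of the triple bond between C1 and C9 remains there, and how much of the bonding along the azide chain? Which partner gives up electrons? How large is the barrier?

Take the two new bonds at the transition state. C1-N6 at the saddle point, 2.14 Å, and C9-N3, 2.16 Å, are about the same. For comparison, the finished ring carries C1-N6 measuring 1.36 Å at the product end and a C9-N3 distance of 1.35 Å in the path's last minimum. Distances alone give only part of the picture, and bond orders add to it. GFN2-xTB provided the Wiberg bond orders and the charges. The two new bonds show a C1-N6 bond order of 0.28 in the transition state and a C9-N3 bond order of 0.23. The alkyne carbons have a C1-C9 bond order of 2.59. Along the azide chain there is an N3-N7 bond order of 1.49 and an N7-N6 bond order of 2.05.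

Now the electrons: which partner gives them? The substrate has given up electron density at the saddle point, and the fluorobenzyl azide has taken up electron density at the transition state.

OrbMol v2 (a neural network potential) yielded energies and geometries. The potential aims to copy ωB97M-V in def2-TZVPD. A small network trained on related steps at the potential's target DFT level corrected both geometries and energies. Now the energy: gas-phase electronic energy is meant, measured from the complex of both partners. How high is the step? The calculation puts it at a barrier of 21.2 kcal/mol. And where does the step finish? It comes with a -74.4 kcal/mol reaction energy between the minima at either end. The start is one located arrangement of the partners, in one conformer, which need not be the lowest.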